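`C[C:2](=[CH2:6])[CH-:3][N+:9](c1ccc(C#N)cc1)=[CH2:1]>>C[C:2]1=[CH:3][N:9](c2ccc(C#N)cc2)[CH2:1][CH2:6]1`

`C[C:2](=[CH2:6])[CH-:3][N+:9](C1CCC1)=[CH2:1]>>C[C:2]1=[CH:3][N:9](C2CCC2)[CH2:1][CH2:6]1`

Taken from left to right as drawn, the one reaction is a 1,5-electrocyclisation of a C-vinyl azomethine ylide and so is the other.

Both reactions share the chain C6, C2, C3, N9, C1, with a methyl group on C2. On the left-hand side, each member is an open-chain azomethine ylide: a double bond joins C6 and C2, another joins N9 and C1, C3 carries the formal negative charge and N9 the formal positive charge. On the right-hand side, each member is a neutral five-membered ring with one nitrogen and one carbon-carbon double bond in it. C1-C6 is the new bond on the right-hand side. C2-C6 drops to a single bond, N9-C1 drops to a single bond, and C2-C3 rises to a double bond. The formal charges on C3 and N9 are gone.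

The one changed group is the substituent on N9. The 4-cyanophenyl member has a benzene ring there, with a cyano group on the ring carbon para to N9. The cyclobutyl member has a four-membered carbon ring there, attached through one ring carbon. On both sides of each reaction, that group stands directly on N9, an atom whose bonds change.

Only the medium changes; the reaction energies stay electronic and at B3LYP-D3(BJ)/def2-SVP; reactants and products keep their gas-phase structures, and the solvent model is applied to these in a single-point calculation; right-hand side less left-hand side, taken between the reactant and the product, each at its lowest located minimum: that is either member's reaction energy; lower means further towards the negative; at 1.0 kcal/mol or less apart, two reaction energies are too close to call.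

The reaction energies in the gas phase are -49.7 kcal/mol (the 4-cyanophenyl member) and -39.3 kcal/mol (the cyclobutyl member); the 4-cyanophenyl member's reaction energy is the lower of the two, by 10.4 kcal/mol.

In a conductor-like polarizable continuum model of acetonitrile the reaction energy of the 4-cyanophenyl member is -50.7 kcal/mol and that of the cyclobutyl member -37.4 kcal/mol, so that the 4-cyanophenyl member lies 13.3 kcal/mol lower.

The cyclobutyl member's reaction energy less the 4-cyanophenyl member's equals the energy of an exchange on paper, in which the cyclobutyl member's reaction runs forwards and the 4-cyanophenyl member's backwards.

Between the gas phase and the conductor-like model of acetonitrile the shifts in reaction energy are -1.0 kcal/mol for the 4-cyanophenyl member, +1.9 kcal/mol for the cyclobutyl member; the difference between the two changes by 2.9 kcal/mol, from +10.4 kcal/mol to +13.3 kcal/mol.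

From 78 reactions of this class 122 pairs were formed and counted: by size, reaction energies shift by 1.8 kcal/mol in the median and differences change by 0.7 kcal/mol; eight in ten differences change by no more than 1.5 kcal/mol; 107 pairs can be ranked in the gas phase, and in the conductor-like model of acetonitrile the ranking is unchanged in 93, reversed in 1 and lost, as too close, in 13; this pair was itself counted.

For a pair of the class that was not counted, take the difference as it stands in the gas phase and use that value in the conductor-like model of acetonitrile: eight pairs out of ten stay within 1.5 kcal/mol; of the 107 ranked pairs the ranking survives in 93; the 0.7 kcal/mol of a difference compares with 1.8 kcal/mol for a reaction energy on its own: at least double; agreement between the two settings is counted; the accuracy of the continuum model is a separate matter.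

Held against that rule, this pair's difference changes by 2.9 kcal/mol, outside the rule's 1.5 kcal/mol; the ranking is the same both times: the 4-cyanophenyl member lies lower in the gas phase and in the conductor-like model of acetonitrile.

How often such an estimate holds was counted on some computed cases of the class; for further cases it may hold less often.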